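The bonds at stake in `C=[CH:1][NH:8][C:4](C)(C)[NH2:2]>>C[C:4](C)=[NH:8].C=[CH:1][NH2:2]` are N2-C1, N8-C1 and C4-N2. The steps classed with this one are steps that start from one molecule, taken from a public data set and computed anew; they share one pattern of bonds with it: a carbon-nitrogen bond forms, two carbon-nitrogen bonds break and a carbon-nitrogen single bond becomes a double bond. Membership goes by the changing bonds and by which of them share an atom, not by what else the molecule bears; the largest member has 10 non-hydrogen atoms.

In this step N2-C1 forms. N8-C1 breaks. C4-N2 breaks as well. The reactant is one open-chain molecule, neutral at every atom as drawn, and its atoms are all the atoms of the two products. C4 is a saturated carbon with four groups on it: two methyl groups, the amino nitrogen N2 and the secondary nitrogen N8. N8 bears one hydrogen and links C4 to C1. C1 is the inner carbon of a vinyl group, with one hydrogen of its own and a double bond to a methylene end. N2 bears two hydrogens. At the saddle point C1, N8, C4 and N2 make up a ring of four atoms. The step ends with two separate molecules. One is the imine of acetone, where C4-N8 rises to a double bond, C4 bears two methyl groups and N8 bears one hydrogen. The other is vinylamine, where C1 now bears the amino group N2 in place of N8.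

Gas phase, electronic energies, barriers from the minimum at the reactant end of the path; the geometries come from B3LYP-D3(BJ)/def2-SVP. At B3LYP-D3(BJ)/def2-SVP this step's barrier is 70.8 kcal/mol, at ωB97M-V/def2-TZVP 69.4 kcal/mol: a move by -1.4 kcal/mol. Over 162 steps of the class, computed alike, that change has a median of +0.1 kcal/mol; its middle eight tenths run from -2.4 kcal/mol to +4.5 kcal/mol: this step lies inside that span. The class's median move, +0.1 kcal/mol, is small: what counts on a next step of this class computed alike is the allowance: the barrier at B3LYP-D3(BJ)/def2-SVP with the median added came within 4.4 kcal/mol of the barrier at ωB97M-V/def2-TZVP in eight of ten or more of these steps. Two distances for this step: 1.4 kcal/mol between its barriers at B3LYP-D3(BJ)/def2-SVP and at ωB97M-V/def2-TZVP as they stand, 1.5 kcal/mol once the median is added (70.9 kcal/mol): the latter is within the allowance; for this one step adding the median widens the miss. The 162 steps counted include this step.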